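For the bonds to be made and broken in `O=[CH:3][CH2:6]O.C[C:5](O)=[O:4]>>C[C:5](O)([O:4][CH:3]=O)[CH2:6]O`, namely C6-C5 and C3-O4 forming and C6-C3 breaking, what barrier does the calculation give, and what is to be allowed for on a next step of the class?

The bonds that change in this step: a carbon-carbon bond forms, a carbon-oxygen bond forms, a carbon-carbon bond breaks and a carbon-oxygen double bond becomes a single bond; the members of its class, steps that start from two molecules, drawn from a public data set and recomputed here, share this pattern. Of a structure only the changing bonds, and which of them have an atom in common, decide on membership; 10 non-hydrogen atoms is the largest member's size.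

The aldehyde `O=[CH:3][CH2:6]O` is a two-carbon chain: C3 is the carbonyl carbon, bearing a doubly bonded oxygen and a hydrogen, and C6 is a methylene carbon bearing a hydroxyl group. The carboxylic acid `C[C:5](=[O:4])O` has its carbonyl carbon C5 bearing a methyl group and a hydroxyl group, with O4 as its doubly bonded oxygen. C6-C3 is the single bond joining the two carbons of the aldehyde, and it breaks. C6 takes up a new bond to C5 and C3 a new bond to O4, and C5-O4 drops to a single bond. At the saddle point C3, C6, C5 and O4 stand in a ring of four atoms. New in the product `C[C:5](O)([CH2:6]O)[O:4][CH:3]=O` are the links at C5 and O4: C5 now bears a methyl group, a hydroxyl group, the hydroxymethyl carbon C6 and O4; O4 bridges C5 and C3, and C3 stands as a formyl carbon with its hydrogen and doubly bonded oxygen.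

Both barriers are electronic energies in the gas phase, counted from the separated molecules, on geometries from B3LYP-D3(BJ)/def2-SVP. 67.3 kcal/mol at B3LYP/def2-SVP, 61.4 kcal/mol at B3LYP-D3(BJ)/def2-SVP: this step's barrier moves by -5.9 kcal/mol between the two. Among the 73 steps of its class computed alike the median move is -5.4 kcal/mol; between -7.3 kcal/mol and -4.3 kcal/mol lie eight of ten: this step lies inside that span. With the median of the class added, the barrier at B3LYP/def2-SVP met the one at B3LYP-D3(BJ)/def2-SVP within 1.9 kcal/mol in eight of ten or more of the counted steps; the same sum and allowance serve for a next step computed alike. With nothing added this step's barriers at B3LYP/def2-SVP and at B3LYP-D3(BJ)/def2-SVP lie 5.9 kcal/mol apart; adding the median gives 61.9 kcal/mol and leaves 0.5 kcal/mol: within the allowance. This step is one of the 73 steps counted.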